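Which bonds have to be made and broken in `[CH3:3][OH:8].FC(F)[C:4](C1OCCO1)=[O:9]>>[CH2:3]=[O:8].FC(F)[C@H:4](C1OCCO1)[OH:9]`, and what barrier does this step have? As drawn, from left to right, this step is an uncatalysed transfer of two hydrogens from an alcohol to a carbonyl group. Two bonds form, H3-C4 and H8-O9, and two break, H3-C3 and O8-H8. The alcohol is methanol, `[CH3:3][OH:8]`: its carbon C3 bears three hydrogens, H3 among them, and is joined to O8, which bears H8. The carbonyl partner is the ketone `[O:9]=[C:4](C(F)F)C1OCCO1`, with C4 doubly bonded to O9. C4 carries no hydrogen. Its two other neighbours are the carbon of a difluoromethyl group, which bears two fluorines and one hydrogen, and a carbon of a five-membered ring. That ring holds three carbons and two oxygens, and the carbon attached to C4 lies between the two oxygens and bears one hydrogen. No bond of the difluoromethyl group or of the ring changes in this step. No atom on either side carries a formal charge. H3 passes from carbon to carbon, from C3 to C4, and H8 passes from oxygen to oxygen, from O8 to O9. C3-O8 rises to a double bond, and C4-O9 drops to a single bond. No bond forms between C3 and C4 or between O8 and O9, so the carbon skeleton of each molecule stays as drawn. The products are formaldehyde, `[CH2:3]=[O:8]`, with C3 now bearing two hydrogens, and the secondary alcohol `[OH:9][C@H:4](C(F)F)C1OCCO1`. New at C4 are H3 and a hydroxyl group, O9 bearing the former H8, and C4 is now a stereocentre, drawn with a defined configuration. Gas phase, electronic energies, barriers from the separated molecules; the geometries come from B3LYP-D3(BJ)/def2-SVP. The barrier of this step: 13.3 kcal/mol at B3LYP-D3(BJ)/def2-SVP; 23.3 kcal/mol at ωB97M-V/def2-TZVP; the move, +10.0 kcal/mol. Its class, 123 steps computed alike, has a median of +9.2 kcal/mol for that change, with eight of ten from +8.6 kcal/mol to +10.0 kcal/mol: this step lies at the upper edge of that span. A next step of this class computed alike: its barrier at B3LYP-D3(BJ)/def2-SVP plus the class's median, give or take 0.8 kcal/mol, is what to expect at ωB97M-V/def2-TZVP: it held in eight of ten or more of these steps. For this step too the sum came within the allowance: 22.5 kcal/mol, 0.8 kcal/mol from its barrier at ωB97M-V/def2-TZVP; without the median added the miss is 10.0 kcal/mol; this step is one of the 123 steps counted.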